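What can be read off the drawing before any energy is asked for? In `CC(=O)O[CH2:8][CH2:3][Se@:9](C)=[O:6]` the selenium Se9 carries a methyl group, the oxygen O6 and the methylene carbon C3. C3 is joined to C8, and C8 bears the acetate oxygen and the hydrogen H8. The products are `CC(=O)O[CH:8]=[CH2:3]` and `C[Se:9][OH:6]`. To get there, H8-O6 forms, H8-C8 breaks and C3-Se9 breaks, while C8-C3 rises to a double bond and Se9-O6 drops to a single bond. The reacting atoms form a ring of five atoms at the transition state: Se9, O6, H8, C8 and C3.

How high should the climb be? The forecaster reasoned that the carbon-selenium bond would cost little to stretch. It reasoned that the oxygen on selenium would take up the hydrogen readily. The forecaster thought that the ester oxygen on C8 would make H8 easier to remove, and that the enol ester's double bond would already lend some stabilisation on the way up. Against this it expected a torsional cost from eclipsing the two carbons. On the reaction energy, the forecaster argued that two weak bonds to selenium would be traded for a strong bond from oxygen to hydrogen and a new pi bond, so that the balance would be a release of energy.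

Before any value means something, its convention has to be known: barriers are counted from the reactant at its lowest located minimum; unless something else is named they are given in electronic energy, in the gas phase, at ωB97M-V/def2-TZVP//B3LYP-D3(BJ)/def2-SVP. With that fixed, the saddle point stands at a barrier of 31.5 kcal/mol in electronic energy above the reactant at its lowest located minimum at ωB97M-V/def2-TZVP//B3LYP-D3(BJ)/def2-SVP in the gas phase. On the height of the step, the blind forecast of 19.0 kcal/mol for the barrier in electronic energy above the reactant at its lowest located minimum at ωB97M-V/def2-TZVP//B3LYP-D3(BJ)/def2-SVP in the gas phase was 12.5 kcal/mol too low. What of the two sides of the equation? The products come out with a 2.7 kcal/mol reaction energy in electronic energy between the separate, relaxed molecules of the two sides at ωB97M-V/def2-TZVP//B3LYP-D3(BJ)/def2-SVP in the gas phase. The blind forecast of -7.0 kcal/mol for the reaction energy in electronic energy between the separate, relaxed molecules of the two sides at ωB97M-V/def2-TZVP//B3LYP-D3(BJ)/def2-SVP in the gas phase was 9.7 kcal/mol too low.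

From where is the count taken? A second starting point exists, and from it the same saddle point has a barrier of 30.2 kcal/mol in electronic energy above the minimum at the reactant end of the path at ωB97M-V/def2-TZVP//B3LYP-D3(BJ)/def2-SVP in the gas phase.

What does the choice of level do to the same geometries? Side by side, keeping the structures of the saddle point and of the minima on both sides as B3LYP-D3(BJ)/def2-SVP gave them, the barrier in electronic energy above the reactant at its lowest located minimum in the gas phase is 22.3 kcal/mol at B3LYP-D3(BJ)/def2-SVP, 23.9 kcal/mol at PBE0-D3(BJ)/def2-SVP, 27.0 kcal/mol at PBE0-D3(BJ)/def2-TZVP, 31.2 kcal/mol at ωB97X-D/def2-TZVP and 31.5 kcal/mol at ωB97M-V/def2-TZVP. Taken one at a time, set against B3LYP-D3(BJ)/def2-SVP, PBE0-D3(BJ)/def2-SVP//B3LYP-D3(BJ)/def2-SVP raises the barrier, counted from the reactant at its lowest located minimum, by 1.7 kcal/mol, both in electronic energy in the gas phase. With the other basis set, set against B3LYP-D3(BJ)/def2-SVP, PBE0-D3(BJ)/def2-TZVP//B3LYP-D3(BJ)/def2-SVP raises the barrier, counted from the reactant at its lowest located minimum, by 4.7 kcal/mol, both in electronic energy in the gas phase. Finally, set against B3LYP-D3(BJ)/def2-SVP, ωB97X-D/def2-TZVP//B3LYP-D3(BJ)/def2-SVP raises the barrier, counted from the reactant at its lowest located minimum, by 8.9 kcal/mol, both in electronic energy in the gas phase.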